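`C/[N+:8]([CH2-:6])=[CH:4]/c1ccc(F)cc1.O=C[CH:3]=[CH2:9]>>C[N:8]1[CH2:6][C@H:3](C=O)[CH2:9][C@@H:4]1c1ccc(F)cc1`

`C=C/[CH:4]=[N+:8](/C)[CH2-:6].O=C[CH:3]=[CH2:9]>>C=C[C@@H:4]1[N:8](C)[CH2:6][C@H:3](C=O)[CH2:9]1`

One class holds both reactions shown: taken from left to right as drawn, either one is a 1,3-dipolar cycloaddition of an azomethine ylide to an alkene.

Both reactions start from the same aldehyde, with its C9-C3 double bond and the formyl group on C3, and both use a ylide of one build: a methyl group on N8, a methylene end at C6, and a C4-N8 double bond. On the left-hand side of each reaction stand those two separate molecules, the ylide drawn with a positive charge on N8 and a negative charge on C6. On the right-hand side stands one molecule, a pyrrolidine with no formal charges, whose five-membered ring runs N8, C6, C3, C9, C4.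

Two new bonds close that ring. C4-C9 forms, joining C4 of the ylide to the terminal carbon of the aldehyde's double bond, and C6-C3 forms, joining the methylene end to the carbon that bears the formyl group. Two double bonds are gone: C4-N8 drops to a single bond, and C9-C3 drops to a single bond.

The one group that changes sits on C4. In the 4-fluorophenyl member, C4 carries a benzene ring with fluorine para to the point of attachment; in the vinyl member, C4 carries a vinyl group. On the left-hand side, the group is attached directly to a carbon of the C4-N8 double bond. On the right-hand side, it is attached to the ring carbon bonded to N8 and C9, so on both sides it stands on an atom whose bonds change.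

The reaction energies compared are electronic ones, for the gas phase; reaction energies are ranked with their signs, the more negative being the lower, and not ranked at 1.0 kcal/mol or less apart; a reaction energy is, for both members, the difference between the separate, relaxed molecules of the two sides, left-hand side subtracted from right-hand side; the four numbers rest on the structures optimised at B3LYP-D3(BJ)/def2-SVP.

The 4-fluorophenyl member's reaction energy at B3LYP-D3(BJ)/def2-SVP amounts to -64.1 kcal/mol, the vinyl member's to -58.4 kcal/mol; the 4-fluorophenyl member's reaction energy is the lower of the two, by 5.7 kcal/mol.

Taken at ωB97M-V/def2-TZVP, the reaction energy is -71.8 kcal/mol in the 4-fluorophenyl member's case and -67.4 kcal/mol in the vinyl member's; the 4-fluorophenyl member's reaction energy is the lower of the two, by 4.4 kcal/mol.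

Subtracting the 4-fluorophenyl member's reaction energy from the vinyl member's gives the energy of a formal exchange: the vinyl member's reaction forwards, the 4-fluorophenyl member's backwards.

The shifts from B3LYP-D3(BJ)/def2-SVP to ωB97M-V/def2-TZVP are -7.7 kcal/mol (the 4-fluorophenyl member) and -9.0 kcal/mol (the vinyl member); with its sign, the difference is +5.7 kcal/mol before and +4.4 kcal/mol after the change, 1.3 kcal/mol apart.

For 603 counted pairs from 487 reactions of the class, this change of level shifts a reaction energy by 6.5 kcal/mol and the difference within a pair by 0.8 kcal/mol, median sizes; in eight pairs out of ten the difference changes by at most 1.4 kcal/mol; for the 488 pairs that can be ranked at B3LYP-D3(BJ)/def2-SVP, the ranking at ωB97M-V/def2-TZVP is the same in 442, reversed in 2 and too close to call in 44; this pair is one of the pairs counted for the class.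

On a further pair from this class, the difference at B3LYP-D3(BJ)/def2-SVP is kept as the estimate at ωB97M-V/def2-TZVP, with 1.4 kcal/mol either way covering eight cases out of ten; in 442 of the 488 ranked pairs the lower member stays the same; for a single reaction energy the median shift is 6.5 kcal/mol: at least twice a difference's 0.8 kcal/mol; the accuracy of either level is not what these counts test.

This pair's own difference changes by 1.3 kcal/mol between the two settings, within the rule's 1.4 kcal/mol; the 4-fluorophenyl member stays the lower member, at B3LYP-D3(BJ)/def2-SVP and at ωB97M-V/def2-TZVP.

How often such an estimate holds was counted on some computed cases of the class; for further cases it may hold less often.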